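`C/[N:3]=[C:7](\C)[O:4][c:8]1ccccc1[N+](=O)[O-]>>C[N:3]([C:7](C)=[O:4])[c:8]1ccccc1[N+](=O)[O-]`

`CCC(=O)c1cccc[c:8]1[O:4]/[C:7](C)=[N:3]/C>>CCC(=O)c1cccc[c:8]1[N:3](C)[C:7](C)=[O:4]`

The two reactions drawn here belong to one class: read from left to right, each is a Chapman rearrangement.

One group on the benzene ring is all that separates the two starting materials: the nitro member carries a nitro group where the propanoyl member carries a propanoyl group, a ketone carbonyl joined to the ring and to an ethyl group. Everything else is drawn alike. Each starting material is an aryl imidate. Ring carbon C8 holds O4, O4 is joined to C7, and C7 bears a methyl group and a double bond to N3, which bears a methyl group of its own. The changed group stands on the ring carbon next to C8, the ortho position. It is bonded to neither O4 nor N3, and it comes through each reaction untouched as drawn. C8 is the ring atom that changes partners: in both reactions the C8-N3 bond forms and the C8-O4 bond breaks. The aryl ring thus ends up on nitrogen. O4-C7 rises to a double bond and C7-N3 drops to a single bond. The products are tertiary amides: N3 holds the methyl group, the aryl ring and the acetyl carbon C7, O4 is the amide carbonyl oxygen, and the changed group stands next to C8 on the ring.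

No structure is optimised anew for the other kind of energy: geometries and harmonic frequencies are those of B3LYP-D3(BJ)/def2-SVP; no lower barrier is named where the two lie within 1.0 kcal/mol; all barriers here come from one level, B3LYP-D3(BJ)/def2-SVP, in the gas phase; the two barriers have the same kind of zero: the reactant at its lowest located minimum; 298.15 K and 1 atm, ideal gas, are the conditions of the free energies.

In electronic energy, the nitro member has a barrier of 31.2 kcal/mol and the propanoyl member one of 33.7 kcal/mol; between the two lies a gap of 2.5 kcal/mol, the nitro member being the lower.

The nitro member comes to a barrier of 31.1 kcal/mol in free energy, the propanoyl member to one of 33.7 kcal/mol; the nitro member's is the lower by 2.6 kcal/mol.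

Going from electronic energy to free energy, the barrier of the nitro member moves by -0.1 kcal/mol, that of the propanoyl member by 0.0 kcal/mol; the gap, the propanoyl member's barrier less the nitro member's, goes from +2.5 kcal/mol to +2.6 kcal/mol: a move of 0.1 kcal/mol.

Taking the counted pairs of the class together, 178 pairs of 132 reactions, by size, the median move is 1.0 kcal/mol for a barrier and 0.5 kcal/mol for a gap, and eight gaps of ten move by 0.9 kcal/mol or less; the order that is called in electronic energy, in 99 pairs, stands in free energy in 79, is turned round in none and is too close to call in 20; the count takes in this pair too.

For a further pair of this class, the gap in electronic energy carries over to free energy as it is, within 0.9 kcal/mol in eight cases of ten; the barriers themselves move at least twice as far: 1.0 kcal/mol in the median against 0.5 kcal/mol; the 0.9 kcal/mol comes from the spread of the gaps' moves and says nothing of the error of the harmonic treatment.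

For this pair the gap's move is 0.1 kcal/mol: within the 0.9 kcal/mol that covers eight cases of ten; the pair's order holds: the nitro member has the lower barrier in electronic energy and in free energy.

How often such an estimate holds was counted on some computed cases of the class; for further cases it may hold less often.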